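`C[N:7]1[C:6](=[O:2])[C:9](=O)[CH:3]=[C:1]1C(F)(F)F>>C/[N:7]=[C:1](\C(F)(F)F)[CH:3]=[C:9]=O.[C-:6]#[O+:2]`

`C[N:7]1[C:6](=[O:2])[C:9](=O)[CH:3]=[C:1]1c1ccc([N+](=O)[O-])cc1>>C/[N:7]=[C:1](\c1ccc([N+](=O)[O-])cc1)[CH:3]=[C:9]=O.[C-:6]#[O+:2]`

The pair shown is made of two reactions of a single class: from left to right as drawn, a loss of carbon monoxide from a pyrrole-2,3-dione to an imidoylketene each time.

Same in both reactions: one molecule on the left-hand side, two on the right-hand side. The left-hand molecule is a five-membered ring with a methyl group on its nitrogen and two carbonyl groups on neighbouring carbons. Ring labels in sequence: N7, C6, C9, C3, C1, closing back on N7. C6 carries O2, C9 carries the other carbonyl oxygen, and C3 is double-bonded to C1. The right-hand side has an open chain, with the methyl group on N7, then C1, C3, C9 and the oxygen of C9, plus carbon monoxide, made of C6 and O2.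

Bond changes, the same for the trifluoromethyl member and the 4-nitrophenyl member: N7-C6 breaks and C6-C9 breaks. The right-hand side bonds no pair of atoms that is unbonded on the left. N7-C1 rises to a double bond, C9-C3 rises to a double bond, C6-O2 rises to a triple bond, and C3-C1 drops to a single bond.

The one changed group sits on C1: a trifluoromethyl group in the trifluoromethyl member, a 4-nitrophenyl group in the 4-nitrophenyl member. On the left, C1 is a ring carbon; on the right, it is the chain carbon between N7 and C3. On both sides the group is therefore on an atom whose bonds change. N7-C6 is next to C1 through N7; C6-C9 lies two bonds off C1 at its nearest.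

At neither level is a structure relaxed again: reactants and products stand as optimised at B3LYP-D3(BJ)/def2-SVP; lower means further towards the negative; at 1.0 kcal/mol or less apart, two reaction energies are too close to call; the reaction energies compared are electronic ones, for the gas phase; a reaction energy is, for both members, the difference between the separate, relaxed molecules of the two sides, left-hand side subtracted from right-hand side.

For the reaction energy at B3LYP/def2-SVP the calculation returns 34.6 kcal/mol for the trifluoromethyl member and 36.7 kcal/mol for the 4-nitrophenyl member; the two differ by 2.1 kcal/mol, with the trifluoromethyl member the lower.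

Taken at B3LYP-D3(BJ)/def2-SVP, the reaction energy is 38.6 kcal/mol in the trifluoromethyl member's case and 40.7 kcal/mol in the 4-nitrophenyl member's; the two differ by 2.1 kcal/mol, with the trifluoromethyl member the lower.

Run the 4-nitrophenyl member's reaction forwards and the trifluoromethyl member's backwards, on paper: the energy of that exchange is the 4-nitrophenyl member's reaction energy less the trifluoromethyl member's.

Putting B3LYP-D3(BJ)/def2-SVP in place of B3LYP/def2-SVP shifts the trifluoromethyl member's reaction energy by +4.0 kcal/mol and the 4-nitrophenyl member's by +4.0 kcal/mol; the difference is +2.1 kcal/mol both times: unchanged to the tenth.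

In this class, where 202 pairs of 139 reactions are counted, the median shift of a reaction energy is 3.9 kcal/mol in size, the median change of a difference 0.1 kcal/mol; eight in ten differences change by 0.3 kcal/mol or less; 155 pairs can be ranked at B3LYP/def2-SVP, and at B3LYP-D3(BJ)/def2-SVP the ranking is unchanged in 148, reversed in none and lost, as too close, in 7; this pair was itself counted.

Looking ahead to the next pair of this class, take the difference at B3LYP-D3(BJ)/def2-SVP to be its value at B3LYP/def2-SVP: within 0.3 kcal/mol of that value eight times out of ten; the lower member stays the lower in 148 of 155 pairs that can be ranked; for a single reaction energy the median shift is 3.9 kcal/mol, two times the difference's 0.1 kcal/mol or more; agreement between the two settings is counted; the accuracy of either level is a separate matter.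

In this pair the difference is the same to the tenth at both settings, within the rule's 0.3 kcal/mol; the ranking is the same both times: the trifluoromethyl member lies lower at B3LYP/def2-SVP and at B3LYP-D3(BJ)/def2-SVP.

How often such an estimate holds was counted on some computed cases of the class; for further cases it may hold less often.

With the geometries unchanged, a better level, ωB97M-V/def2-TZVP, gives reaction energies of +28.5 kcal/mol for the trifluoromethyl member and +29.8 kcal/mol for the 4-nitrophenyl member.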